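`FC(F)(F)[C:2]([CH:7]=[CH2:9])=[CH2:5].C/[N:3]=[CH:8]/C1OCCO1`

What does exchanging the group on C2 of the diene, trifluoromethyl for bromo, do to the cycloaddition with the imine `C/N=C/C1OCCO1`? The trifluoromethyl member is drawn as `FC(F)(F)[C:2]([CH:7]=[CH2:9])=[CH2:5].C/[N:3]=[CH:8]/C1OCCO1>>C[N:3]1[CH2:5][C:2](C(F)(F)F)=[CH:7][CH2:9][C@H:8]1C1OCCO1`, and the bromo member as `Br[C:2]([CH:7]=[CH2:9])=[CH2:5].C/[N:3]=[CH:8]/C1OCCO1>>C[N:3]1[CH2:5][C:2](Br)=[CH:7][CH2:9][C@H:8]1C1OCCO1`. The diene `[CH2:9]=[CH:7][C:2](=[CH2:5])C(F)(F)F` carries the trifluoromethyl group on C2, and the diene `[CH2:9]=[CH:7][C:2](=[CH2:5])Br` carries bromine on the same atom. The imine is common to both, with a methyl group on N3 and the dioxolane ring on C8. Two bonds form, C9-C8 and C5-N3, and they close a six-membered ring of N3, C5, C2, C7, C9 and C8. C2 forms neither of these bonds, but it is bonded to C5, so the varied group stands next to an atom that gains a bond. In the drawn product, C2-C5 drops to a single bond, C7-C2 rises to a double bond, C7-C9 drops to a single bond, and C8-N3 drops to a single bond.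

From these structures the forecaster reasoned that bromine would withdraw electron density by induction. It reasoned that the lone pairs of bromine would push density back into the diene. It expected the trifluoromethyl group to pull density out of the diene with no donation in return. The forecaster reasoned that this loss would weaken the donation into the imine. The forecaster concluded that the bromo member would have the lower barrier. It expected the gap between the two barriers to stay limited, since it mistakenly judged the substituent remote from both forming bonds, though the group stands on C2, next to the bond-forming C5.

The level is ωB97M-V/def2-TZVP//B3LYP-D3(BJ)/def2-SVP in the gas phase, the energies are given in electronic energy and a barrier is counted from the separated molecules, unless something else is named. The members are compared by their endo transition states, and the exo ones are left out. The order of the two members: the blind forecast that the bromo member would have the lower barrier does not hold: the barrier in electronic energy above the separated molecules at ωB97M-V/def2-TZVP//B3LYP-D3(BJ)/def2-SVP in the gas phase for the trifluoromethyl member, 21.7 kcal/mol, is lower than that for the bromo member, 25.0 kcal/mol. The blind forecast of 2.0 kcal/mol for the gap by which the bromo member would lie below the other, both barriers taken in electronic energy above the separated molecules at ωB97M-V/def2-TZVP//B3LYP-D3(BJ)/def2-SVP in the gas phase, came out 5.3 kcal/mol too large. Read from one member to the other, the barrier in electronic energy above the separated molecules at ωB97M-V/def2-TZVP//B3LYP-D3(BJ)/def2-SVP in the gas phase of the trifluoromethyl member lies 3.3 kcal/mol below that of the bromo member.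

The transition states come next, and for them bond orders are Wiberg bond orders in the IAO basis and charges are IAO charges, at B3LYP-D3(BJ)/def2-SVP. C5-N3 is the forming bond at the carbon bonded to C2, and C9-C8 is the one at the other end of the diene. C5-N3 and C9-C8 are about equally far along at the transition state of the trifluoromethyl member, and C9-C8 and C5-N3 are about equally far along at the transition state of the bromo member. As for the position on the path, the transition state is early in both members. Beside the varied group, the trifluoromethyl member has C5 with a charge of -0.18 e at the transition state of the trifluoromethyl member, and the bromo member has C5 with a charge of -0.20 e at the transition state of the bromo member. For the other reacting atoms and the progress of the bonds, the two members are about the same in the mean share of their change in bond order that the two forming bonds have made, the charge on C9, the charge on C8, the charge on N3 and the synchronicity, all at the transition state.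

At the product end of the step, the reaction energy in electronic energy between the separate, relaxed molecules of the two sides at ωB97M-V/def2-TZVP//B3LYP-D3(BJ)/def2-SVP in the gas phase for the trifluoromethyl member, -39.1 kcal/mol, is lower than that for the bromo member, -37.2 kcal/mol. Finally, the barrier in electronic energy above the separated molecules at B3LYP-D3(BJ)/def2-SVP in the gas phase for the bromo member, 17.1 kcal/mol, is higher than that for the trifluoromethyl member, 13.4 kcal/mol.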